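Notes on one step, drawn as `C[C:6]1=[N+:1]([O-:8])CCC1.CC[C:4]#[C:3]C>>CC[C:4]1=[C:3](C)[O:8][N:1]2CCC[C@@:6]21C`. Partner A is `C[C:6]1=[N+:1]([O-:8])CCC1`, which bears N1, C6 and O8, and partner B is `C[C:3]#[C:4]CC`, which bears C3 and C4. In partner A, C6 carries a methyl group and sits in a ring of five atoms with N1, and three methylene groups complete that ring. N1 carries O8, and the drawing puts a positive formal charge on N1 and a negative one on O8. In partner B, C4 carries an ethyl group and C3 a methyl group, and a triple bond joins the two.

As drawn, from left to right, this step is a 1,3-dipolar cycloaddition of a nitrone to an alkyne.

Two bonds form, C6-C4 and O8-C3, and nothing has to break. C4-C3 drops to a double bond and C6-N1 drops to a single bond. C6 ends up with four single bonds, to N1, C4, its methyl group and a ring methylene group. The new ring holds C6, C4, C3, O8 and N1, so the product has two five-membered rings sharing C6-N1. A note for everything on bonds below: bond orders are Wiberg bond orders in the IAO basis and charges are IAO charges, at B3LYP-D3(BJ)/def2-SVP.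

The forecaster judged both partners unactivated. It reasoned that an alkyne with only an ethyl and a methyl group would offer no strong polarization. It thought that the substituents on C6 and on the alkyne should push the barrier up. The main cost should be bending the alkyne and pyramidalizing C6. The same substitution at C6 should make the forming C6-C4 somewhat longer than usual. The forecaster reasoned that the carbon-oxygen bond would end up the shorter of the two. A comparable stretch should then leave C6-C4 further along in bond order.

Now the calculation, where the path runs in one stage. The optimised saddle point has 2.20 Å for C6-C4 and 2.10 Å for O8-C3 at the transition state. The forecast of 2.22 Å for C6-C4 is 0.02 Å longer than the calculated value and counts as a hit. For the oxygen side, the forecast of 2.28 Å for O8-C3 is 0.18 Å longer than the calculated value. For scale, the finished ring has a C6-C4 distance of 1.52 Å at the product end of the path and an O8-C3 distance of 1.37 Å.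

How far have the bonds come? The bond order of C6-C4 at the transition state, 0.33, and that of O8-C3, 0.32, are about the same. Elsewhere in the new ring the saddle point has a C6-N1 bond order of 1.32 at the transition state, a C4-C3 bond order of 2.40 and an N1-O8 bond order of 1.22. C6-C4 stands at 34% of its change in bond order, and O8-C3 stands at 30% of its change in bond order. The two forming bonds have made 32% of their change in bond order on average. The saddle point is early. On the relative progress of the two forming bonds, the blind forecast that C6-C4 would be further along than O8-C3 at the transition state stays open: the calculation does not settle it.

Which way does charge move at the saddle point? Partner A has given up 0.04 e of charge at the transition state, and partner B has taken up 0.04 e of charge at the transition state. The frontier orbitals of the two partners come with a gap of 6.7 eV from the HOMO of partner A to the LUMO of partner B at B3LYP-D3(BJ)/def2-SVP and a gap of 6.5 eV from the HOMO of partner B to the LUMO of partner A at B3LYP-D3(BJ)/def2-SVP.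

Now the height of the step. For all energies here, the setting, unless another is named: free energy (low modes after Grimme, 1 atm), PBE0-D3(BJ)/def2-TZVP//B3LYP-D3(BJ)/def2-SVP, the gas phase, with a barrier measured from the complex of the two partners. The calculation gives a 23.8 kcal/mol barrier above the complex of the two partners, in free energy (low modes after Grimme, 1 atm) at PBE0-D3(BJ)/def2-TZVP//B3LYP-D3(BJ)/def2-SVP in the gas phase. The blind forecast of 24.0 kcal/mol for the barrier in free energy (low modes after Grimme, 1 atm) above the complex of the two partners at PBE0-D3(BJ)/def2-TZVP//B3LYP-D3(BJ)/def2-SVP in the gas phase lies 0.2 kcal/mol over the calculated value and counts as a hit. The step ends with a reaction energy that comes to -30.2 kcal/mol between the minima at the two ends of the path, in free energy (low modes after Grimme, 1 atm) at PBE0-D3(BJ)/def2-TZVP//B3LYP-D3(BJ)/def2-SVP in the gas phase.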